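`COC(=O)c1ccc([C:4]#[N+:9][CH-:5][C:7](C)=[CH2:8])cc1>>COC(=O)c1ccc([C:4]2=[N:9][CH:5]=[C:7](C)[CH2:8]2)cc1`

`COc1ccccc1[C:4]#[N+:9][CH-:5][C:7](C)=[CH2:8]>>COc1ccccc1[C:4]1=[N:9][CH:5]=[C:7](C)[CH2:8]1`

Read from left to right, both reactions drawn here are of one class: each is a 1,5-electrocyclisation of a C-vinyl nitrile ylide.

The single change between the two structures is the aryl group on C4: the 4-(methoxycarbonyl)phenyl member carries a benzene ring with a methyl ester at the position opposite the ring carbon bound to C4, and the 2-methoxyphenyl member carries a benzene ring with a methoxy group on the ring carbon adjacent to that one. Each reactant is an open chain running from the aryl group through C4, N9, C5 and C7 to C8. C4 is triply bonded to N9, which bears the formal positive charge; C5 bears the formal negative charge and one hydrogen. C7 carries a methyl group and is double-bonded to the methylene carbon C8. In both reactions one new bond is drawn, C4-C8, which closes the ring, and no bond is drawn as breaking. Along the ring, C4-N9 goes from triple to double as drawn, C7-C8 drops to a single bond, and C5-C7 rises to a double bond. The changed aryl group sits directly on C4, an atom that gains a bond; its ester or methoxy substituent stands further off, on the benzene ring. Each product is a neutral five-membered ring of four carbons and one nitrogen, with the aryl group on the carbon of the carbon-nitrogen double bond and the methyl group on the carbon-carbon double bond.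

At 1.0 kcal/mol or less a gap counts as too close to call; the zero of both barriers is the reactant at its lowest located minimum; both kinds of energy are computed on one set of geometries, optimised at B3LYP-D3(BJ)/def2-SVP, with the harmonic frequencies from there; the level B3LYP-D3(BJ)/def2-SVP and the gas phase apply to every barrier here; the free energies are for 298.15 K, each molecule taken as an ideal gas at 1 atm.

The 4-(methoxycarbonyl)phenyl member's barrier stands at 12.6 kcal/mol and the 2-methoxyphenyl member's at 15.0 kcal/mol in electronic energy, a gap of 2.4 kcal/mol with the 4-(methoxycarbonyl)phenyl member as the lower.

In free energy the barrier is 13.4 kcal/mol for the 4-(methoxycarbonyl)phenyl member and 14.9 kcal/mol for the 2-methoxyphenyl member, a gap of 1.5 kcal/mol with the 4-(methoxycarbonyl)phenyl member as the lower.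

The 4-(methoxycarbonyl)phenyl member's barrier moves by +0.8 kcal/mol from electronic energy to free energy, the 2-methoxyphenyl member's by -0.1 kcal/mol: the gap (the 2-methoxyphenyl member's barrier less the 4-(methoxycarbonyl)phenyl member's) goes from +2.4 kcal/mol to +1.5 kcal/mol and so moves by 0.9 kcal/mol.

Across 121 counted pairs of 108 reactions in this class, by size, the median move is 0.8 kcal/mol for a barrier and 0.4 kcal/mol for a gap, and eight gaps of ten move by 1.1 kcal/mol or less; of the 58 pairs whose gap is called in electronic energy, the order in free energy is the same in 43, the reverse in 1 and too close to call in 14; this pair is one of those counted.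

If a further pair of this class is in question, what the gap is in electronic energy serves as the estimate in free energy, and eight of ten stay within 1.1 kcal/mol of that; the barriers themselves move at least twice as far: 0.8 kcal/mol in the median against 0.4 kcal/mol; how true the harmonic treatment is lies outside these numbers.

This pair's gap moves by 0.9 kcal/mol, within the allowance of 1.1 kcal/mol; the pair's order holds: the 4-(methoxycarbonyl)phenyl member has the lower barrier in electronic energy and in free energy.

How often such an estimate holds was counted on some computed cases of the class; for further cases it may hold less often.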